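How high is the barrier of `Cl/[CH:6]=[CH:4]\[CH:8]=[CH2:2].FC(F)[CH:7]=[O:9]>>FC(F)[C@H:7]1[C@H:6](Cl)[CH:4]=[CH:8][CH2:2][O:9]1`, and how far does that number differ from one level of theory to another?

Let us begin with the bonds, one at a time. Two bonds have to form. C6-C7 forms, joining the chlorine-bearing carbon of the diene `[CH2:2]=[CH:8]/[CH:4]=[CH:6]\Cl` to the carbonyl carbon of `[O:9]=[CH:7]C(F)F`. C2-O9 forms, joining the methylene end of the diene to the carbonyl oxygen. Nothing has to break outright. C6-C4 drops to a single bond, C8-C2 drops to a single bond, and C7-O9 drops to a single bond. C4-C8 rises to a double bond. The product `FC(F)[C@@H:7]1[O:9][CH2:2][CH:8]=[CH:4][C@H:6]1Cl` holds a ring of six atoms, C7, C6, C4, C8, C2 and O9, with the chlorine on C6 and the difluoromethyl group on C7.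

As drawn, from left to right, this step is a hetero-Diels-Alder reaction of a diene with a heterodienophile.

At the saddle point the reacting atoms form a ring of six atoms, and its shape is endo, with the difluoromethyl group as the reference group. That saddle point and the minima on both sides were optimised at B3LYP-D3(BJ)/def2-SVP, and every other level here is a single point on those geometries. Two questions stay open. How high is the barrier at the level of the geometry? And what does each other level give on the same structures?

What follows is electronic energy at B3LYP-D3(BJ)/def2-SVP in the gas phase, with each barrier counted from the separated molecules, wherever nothing else is named.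

For this step the calculation finds an 18.3 kcal/mol barrier at B3LYP-D3(BJ)/def2-SVP in the gas phase, in electronic energy, above the separated molecules. Between the two ends of the step stands a reaction energy of -31.2 kcal/mol at B3LYP-D3(BJ)/def2-SVP in the gas phase, in electronic energy, between the separate, relaxed molecules of the two sides.

Let us keep the name of the geometry's own level and change its basis set: what does B3LYP-D3(BJ)/6-31G(d) give? On those geometries the step comes to an 18.4 kcal/mol barrier at B3LYP-D3(BJ)/6-31G(d)//B3LYP-D3(BJ)/def2-SVP in the gas phase, in electronic energy, above the separated molecules. For the two sides it shows a reaction energy of -31.6 kcal/mol at B3LYP-D3(BJ)/6-31G(d)//B3LYP-D3(BJ)/def2-SVP in the gas phase, in electronic energy, between the separate, relaxed molecules of the two sides. Going from B3LYP-D3(BJ)/def2-SVP to B3LYP-D3(BJ)/6-31G(d)//B3LYP-D3(BJ)/def2-SVP, in electronic energy in the gas phase, moves the barrier, counted from the separated molecules, by 0.1 kcal/mol: the two values count as about the same.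

Now keep that basis set and take the next name, M06-2X/6-31G(d). Here the step has a 20.8 kcal/mol barrier at M06-2X/6-31G(d)//B3LYP-D3(BJ)/def2-SVP in the gas phase, in electronic energy, above the separated molecules. Its two sides stand at a reaction energy of -38.5 kcal/mol at M06-2X/6-31G(d)//B3LYP-D3(BJ)/def2-SVP in the gas phase, in electronic energy, between the separate, relaxed molecules of the two sides. Going from B3LYP-D3(BJ)/def2-SVP to M06-2X/6-31G(d)//B3LYP-D3(BJ)/def2-SVP, in electronic energy in the gas phase, raises the barrier, counted from the separated molecules, by 2.5 kcal/mol.

What happens with the same name on the other basis set, M06-2X/def2-TZVP? The structures now yield a 25.2 kcal/mol barrier at M06-2X/def2-TZVP//B3LYP-D3(BJ)/def2-SVP in the gas phase, in electronic energy, above the separated molecules. Beside it comes a reaction energy of -32.0 kcal/mol at M06-2X/def2-TZVP//B3LYP-D3(BJ)/def2-SVP in the gas phase, in electronic energy, between the separate, relaxed molecules of the two sides. Going from B3LYP-D3(BJ)/def2-SVP to M06-2X/def2-TZVP//B3LYP-D3(BJ)/def2-SVP, in electronic energy in the gas phase, raises the barrier, counted from the separated molecules, by 6.9 kcal/mol.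

That basis set also serves the last two names. With PBE0-D3(BJ)/def2-TZVP the saddle point carries a 21.5 kcal/mol barrier at PBE0-D3(BJ)/def2-TZVP//B3LYP-D3(BJ)/def2-SVP in the gas phase, in electronic energy, above the separated molecules. The two ends then stand at a reaction energy of -33.2 kcal/mol at PBE0-D3(BJ)/def2-TZVP//B3LYP-D3(BJ)/def2-SVP in the gas phase, in electronic energy, between the separate, relaxed molecules of the two sides. Going from B3LYP-D3(BJ)/def2-SVP to PBE0-D3(BJ)/def2-TZVP//B3LYP-D3(BJ)/def2-SVP, in electronic energy in the gas phase, raises the barrier, counted from the separated molecules, by 3.2 kcal/mol.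

There remains ωB97X-D/def2-TZVP. On the same geometries the step comes to a 28.0 kcal/mol barrier at ωB97X-D/def2-TZVP//B3LYP-D3(BJ)/def2-SVP in the gas phase, in electronic energy, above the separated molecules. For the two sides we have a reaction energy of -28.7 kcal/mol at ωB97X-D/def2-TZVP//B3LYP-D3(BJ)/def2-SVP in the gas phase, in electronic energy, between the separate, relaxed molecules of the two sides. Going from B3LYP-D3(BJ)/def2-SVP to ωB97X-D/def2-TZVP//B3LYP-D3(BJ)/def2-SVP, in electronic energy in the gas phase, raises the barrier, counted from the separated molecules, by 9.7 kcal/mol.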